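What could the forecaster see, and what was hidden from it? It saw the two drawn structures, the bonds that change, and nothing that a calculation had produced. The reactant `C[C:7]1=[N:2][C:9](C)=[C:3](C)C1` is a five-membered ring. In it C7 is doubly bonded to N2, N2 is singly bonded to C9, and C9 is doubly bonded to C3. One saturated ring carbon joins C7 and C3. The product `C[C:7]12C[C:3]1(C)[C:9](C)=[N:2]2` contains a new bond, C7-C3, which forms across the ring. That closure makes a three-membered ring out of C7, C3 and the saturated carbon, and a four-membered ring out of C7, N2, C9 and C3. In the drawings C9-C3 drops to a single bond, C9-N2 rises to a double bond, and C7-N2 drops to a single bond.

What did it make of that? The forecaster reasoned that four electrons would have to close in the thermally unfavourable sense imposed by the ring. It expected the product, with its two small fused rings, to lie high above the reactant. The forecaster held that the reverse opening would need a push of its own, so the forward barrier should stack that push on the energy of reaction. It expected the methyl groups on C7, C9 and C3 to help only slightly. The forecaster argued that so costly a step should have a transition state like the product, with the forming bond already short.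

What has to be known to test this? The geometry comes before anything else. At the saddle point the calculation gives C7-C3 measuring 1.98 Å at the transition state, and the same contact ends as C7-C3 measuring 1.52 Å at the product end of the path. Distance alone does not say how much bonding there is, and a convention is needed: the charges are IAO charges and the bond orders are of Wiberg's kind, in the IAO basis, at B3LYP-D3(BJ)/def2-SVP. The calculation then gives C7-C3 with a bond order of 0.25 at the transition state, and C7-C3 stands at 19% of its change in bond order. The other three bonds of the four-membered ring appear as C9-C3 with a bond order of 1.35, C9-N2 with a bond order of 1.24 and C7-N2 with a bond order of 1.19. How is the charge spread over the two carbons that join? The calculation puts 0.18 e on C7 at the reactant end of the path and -0.03 e on C3. At the saddle point it finds 0.38 e on C7 at the transition state and -0.14 e on C3. As for the course of the path, the path has a single stage.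

How high is the climb? A convention again: barriers are counted from the minimum at the reactant end of the path; unless something else is named they are given in electronic energy, in the gas phase, at ωB97M-V/def2-TZVP//B3LYP-D3(BJ)/def2-SVP. The calculation gives a barrier of 69.4 kcal/mol in electronic energy above the minimum at the reactant end of the path at ωB97M-V/def2-TZVP//B3LYP-D3(BJ)/def2-SVP in the gas phase. For the whole step it gives a reaction energy of 42.9 kcal/mol in electronic energy between the minima at the two ends of the path at ωB97M-V/def2-TZVP//B3LYP-D3(BJ)/def2-SVP in the gas phase.

Now the guesses, one at a time. On the length: the blind forecast of 1.95 Å for C7-C3 at the transition state came out 0.03 Å too short, which counts as a hit. On the place of the saddle point: the blind forecast that the transition state would be late does not hold: the saddle point is early. On the height: the blind forecast of 62.0 kcal/mol for the barrier in electronic energy above the minimum at the reactant end of the path at ωB97M-V/def2-TZVP//B3LYP-D3(BJ)/def2-SVP in the gas phase came out 7.4 kcal/mol too low.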